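I start with what is drawn. The first molecule is `Cl[C:7]#[N+:3][O-:2]`. A chlorine sits on C7. C7 is triply bonded to N3, N3 carries a positive formal charge, and O2 on it carries the negative one. The second molecule is `O=C(Oc1ccccc1)[CH:1]=[CH2:6]`. C1 bears the phenyl ester group. C6 is the bare methylene end of the alkene.

Now the product, `O=C(Oc1ccccc1)[C@H:1]1[O:2][N:3]=[C:7](Cl)[CH2:6]1`. I go through the bonds one at a time. C7-C6 forms. O2-C1 forms. That joins both ends of the three-atom unit to the two alkene carbons, so a ring closes. C7-N3 drops to a double bond. C6-C1 drops to a single bond. The oxygen ends up on the carbon with the ester, the chlorinated carbon on the methylene end. At the saddle point the reacting atoms form a ring of five atoms, and the ester carbonyl group is s-cis to the reacting C6-C1 double bond.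

The saddle point and the minima on both sides were optimised at B3LYP-D3(BJ)/def2-SVP. Every other level is a single point on those geometries. So I need a convention before any energy: what follows is electronic energy at B3LYP-D3(BJ)/def2-SVP in the gas phase wherever nothing else is named, with each barrier counted from the separated molecules.

What is open? How much of the barrier belongs to the dispersion term? What does the change to the other level do to it? How high is the barrier at each level?

I take the dispersion term to begin with: at B3LYP-D3(BJ)/def2-SVP, in electronic energy, the D3(BJ) dispersion term lowers the barrier, counted from the separated molecules, by 6.4 kcal/mol.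

Then comes the change of level: in electronic energy in the gas phase, the change from B3LYP-D3(BJ)/def2-SVP to ωB97X-D/6-311+G(d,p)//B3LYP-D3(BJ)/def2-SVP raises the barrier, counted from the separated molecules, by 4.2 kcal/mol.

Now the barriers themselves, one level per line. For the geometry's own level the calculation gives a barrier of 1.0 kcal/mol in electronic energy above the separated molecules at B3LYP-D3(BJ)/def2-SVP in the gas phase. With the dispersion term left out, I have a barrier of 7.4 kcal/mol in electronic energy above the separated molecules at B3LYP/def2-SVP//B3LYP-D3(BJ)/def2-SVP in the gas phase. The remaining single point comes out as a barrier of 5.3 kcal/mol in electronic energy above the separated molecules at ωB97X-D/6-311+G(d,p)//B3LYP-D3(BJ)/def2-SVP in the gas phase.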